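A: The forecaster could see the drawn structures, the list of bonds that change, and the level and medium asked for. It saw no energy, no length and no bond order. The starting molecule is `CC[C@H](N)C(C)=O`, with labels `C[C:7](=O)[C@@H:8](N)[CH2:4]C`, and it falls apart into `C/C=C\N` and `CC=O`.

B: What has to happen, read from the drawings alone?

A: H4 sits on C4, the methylene carbon of the ethyl group. C8 is the neighbouring carbon, which carries the amino group and the acetyl carbon C7. C4-H4 breaks, C7-H4 forms, C8-C7 breaks, and C8-C4 rises to a double bond.

B: So the reacting atoms are C4, C8, C7 and H4, a ring of four.

A: Yes, and the forecaster reasoned from that ring. It argued that a hydrogen crossing within a ring of four atoms should be disfavoured both by orbitals and by geometry. It thought that the angle at C8 would have to pinch. It also thought that C8-C7 would have to be largely cleaved before the new bond to H4 could repay anything. The barrier was therefore expected to be very high.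

B: Did the substituents count for anything in its reasoning?

A: The forecaster thought that the amino group on C8 and the oxygen on C7 would each help somewhat. It judged that this help would not rescue the four-membered arrangement.

B: And the geometry at the saddle point?

A: The forecaster assumed that the fragmentation would cost energy overall. It concluded that the transition state should look like the products. H4 was expected to be past the midpoint of its journey, with C4-H4 clearly stretched and C7-H4 only somewhat beyond a normal bond.

B: Then to the calculation, geometry first. Where is H4?

A: The optimised saddle point has C7-H4 at 1.23 Å at the transition state, and the forecast of 1.35 Å for C7-H4 is 0.12 Å longer than the calculated value and counts as a hit.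

B: The bond it is leaving?

A: It starts with C4-H4 at 1.10 Å at the reactant end of the path. In the saddle-point structure one finds C4-H4 at 1.63 Å at the transition state. The forecast of 1.45 Å for C4-H4 is 0.18 Å shorter than the calculated value.

B: What about the carbon-carbon bond that has to go?

A: The calculation has C8-C7 at 1.54 Å at the reactant end of the path and then C8-C7 at 1.72 Å at the transition state.

B: Lengths are one gauge. How far have the bonds come in bond order?

A: A word on definitions: the bond orders are of Wiberg's kind, in the IAO basis and the charges are IAO charges, at B3LYP-D3(BJ)/def2-SVP. By that gauge, C7-H4 has made 69% of its change in bond order at the transition state, and C4-H4 has made 75% of its change in bond order. For the third bond, C8-C7 has made 30% of its change in bond order. The guess that C8-C7 would be largely cleaved ahead of the new bond to H4 does not hold.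

B: And over all three?

A: The three forming and breaking bonds have made 58% of their change in bond order on average. The same analysis yields a synchronicity of 0.76 at the transition state. On where the saddle point lies along the path, the blind forecast that the transition state would be late does not hold: the transition state is central.

B: Now the energies. On what footing are they counted?

A: Here barriers are counted from the minimum at the reactant end of the path; unless something else is named they are given in electronic energy, in the gas phase, at ωB97M-V/def2-TZVP//B3LYP-D3(BJ)/def2-SVP. The fragmentation itself comes with a reaction energy of 21.4 kcal/mol in electronic energy between the minima at the two ends of the path at ωB97M-V/def2-TZVP//B3LYP-D3(BJ)/def2-SVP in the gas phase.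

B: How high is the climb, and does the functional matter?

A: At the level of the geometry the computation returns a barrier of 71.4 kcal/mol in electronic energy above the minimum at the reactant end of the path at B3LYP-D3(BJ)/def2-SVP in the gas phase. A second functional yields a barrier of 73.2 kcal/mol in electronic energy above the minimum at the reactant end of the path at M06-2X/def2-TZVP//B3LYP-D3(BJ)/def2-SVP in the gas phase. The reference value is a barrier of 73.7 kcal/mol in electronic energy above the minimum at the reactant end of the path at ωB97M-V/def2-TZVP//B3LYP-D3(BJ)/def2-SVP in the gas phase.

B: And against that value?

A: The blind forecast of 68.0 kcal/mol for the barrier in electronic energy above the minimum at the reactant end of the path at ωB97M-V/def2-TZVP//B3LYP-D3(BJ)/def2-SVP in the gas phase lies 5.7 kcal/mol under the calculated value.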